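`c1cc(C2CC2)[n:2][c:3]([N:7]=[N+:9]=[N-:1])c1>>c1cc(C2CC2)[n:2]2[n:1][n:9][n:7][c:3]2c1`

`c1cc(-c2ccoc2)[n:2][c:3]([N:7]=[N+:9]=[N-:1])c1>>c1cc(-c2ccoc2)[n:2]2[n:1][n:9][n:7][c:3]2c1`

The two reactions shown share their class: either one, taken from left to right as drawn, is an azide-tetrazole ring closure.

One group separates the two structures: the cyclopropyl member carries a cyclopropyl group where the 3-furyl member carries a 3-furyl group, a five-membered ring with one oxygen atom, joined through a ring carbon that is not bonded to that oxygen. In both members the left-hand side is a pyridine ring with N2 as its ring nitrogen. The neighbouring ring atom C3 bears an open azide chain, attached through N7 and running on to N9 and N1, with a formal positive charge on N9 and a formal negative charge on N1. The right-hand side of each reaction is one bicyclic molecule with no open chain and no formal charges. It has a bond that the left-hand side lacks, N2-N1, and this bond closes a five-membered tetrazole ring of N2, N1, N9, N7 and C3, fused to the six-membered ring at N2 and C3. No bond is gone: no pair of atoms bonded on the left-hand side is parted on the right. On both sides the changed group stands on the other ring carbon bonded to N2, next to an atom whose bonds change.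

What is compared throughout is the electronic reaction energy in the gas phase; reactants and products keep the structures optimised at B3LYP-D3(BJ)/def2-SVP, at whichever level their energy is computed; a difference of 1.0 kcal/mol or less is too close to call; above that, the lower reaction energy is the more negative or less positive one; one definition serves both members: right-hand side less left-hand side, taken between the reactant and the product, each at its lowest located minimum.

For the reaction energy at B3LYP/def2-SVP the calculation returns 3.3 kcal/mol for the cyclopropyl member and 1.4 kcal/mol for the 3-furyl member; the two differ by 1.9 kcal/mol, with the 3-furyl member the lower.

The cyclopropyl member has a reaction energy of 2.0 kcal/mol at B3LYP-D3(BJ)/def2-SVP, the 3-furyl member one of 0.0 kcal/mol: a difference of 2.0 kcal/mol, and the 3-furyl member lies lower.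

The difference, the 3-furyl member's reaction energy less the cyclopropyl member's, is itself a reaction energy: that of a formal exchange, the 3-furyl member's reaction run forwards and the cyclopropyl member's run backwards.

From B3LYP/def2-SVP to B3LYP-D3(BJ)/def2-SVP, -1.3 kcal/mol is the shift of the cyclopropyl member's reaction energy and -1.4 kcal/mol that of the 3-furyl member's; that takes the difference from -1.9 kcal/mol to -2.0 kcal/mol: a change of 0.1 kcal/mol.

From 391 reactions of this class 447 pairs were formed and counted: this change of level shifts a reaction energy by 0.7 kcal/mol and the difference within a pair by 0.1 kcal/mol, median sizes; in eight pairs out of ten the difference changes by at most 0.1 kcal/mol; a lower member can be named at B3LYP/def2-SVP in 166 pairs: at B3LYP-D3(BJ)/def2-SVP the same member is lower in 159, the other in none, and the call is too close in 7; this pair is one of the pairs counted for the class.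

If a further pair from the class is to be judged, carry the difference at B3LYP/def2-SVP over unchanged; eight times out of ten the difference at B3LYP-D3(BJ)/def2-SVP lies within 0.1 kcal/mol of that; in 159 of the 166 ranked pairs the lower member stays the same; one reaction energy alone shifts by 0.7 kcal/mol in the median, at least double the 0.1 kcal/mol of a difference; the accuracy of either level is not what these counts test.

This pair: a change of 0.1 kcal/mol in the difference, within the 0.1 kcal/mol that covers eight pairs in ten; and the 3-furyl member keeps the lower reaction energy from B3LYP/def2-SVP to B3LYP-D3(BJ)/def2-SVP.

How often such an estimate holds was counted on some computed cases of the class; for further cases it may hold less often.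

The reaction energies are better taken from ωB97M-V/def2-TZVP, which on the same geometries gives -3.0 kcal/mol for the cyclopropyl member and -4.7 kcal/mol for the 3-furyl member. In electronic energy the step for the cyclopropyl member is therefore downhill, not uphill.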